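`C[n:7]1c(SCC(=O)N2CC(=O)Nc3cc(C(F)(F)F)ccc32)n[n:4][c:1]1-[c:5]1[c:2]([Cl:6])ccc[cH:3]1`
`Nc1nc(-c2ccc(Cl)cc2)[n:14][c:8](-[c:15]2[cH:11]cc(Cl)c[c:12]2Cl)[c:9]1[CH2:10]N`
`Cc1n[c:18](C2CCN(C(=O)[C@@H]3C[C@@](C)(N(C)C)C[C@H]3c3ccc(F)cc3F)C[CH2:23]2)[n:21](-[c:17]2[cH:16]c(Cl)cc[c:19]2Cl)[n:20]1`

A: A triazole ring and a chlorophenyl ring, joined by the single bond C5-C1, form the core of our first structure: `C[n:7]1c(SCC(=O)N2CC(=O)Nc3cc(C(F)(F)F)ccc32)n[n:4][c:1]1-[c:5]1[c:2]([Cl:6])ccc[cH:3]1`.

B: The triazole holds a sulfur on its remaining carbon, and a chain from that sulfur runs through a carbonyl group to a ring nitrogen of a fused bicycle, which has a lactam and a trifluoromethyl group on its benzene ring.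

A: What flanks the bond C5-C1?

B: Next to the axis of case A, C2 bears a chlorine, C3 bears a hydrogen, N7 bears a methyl group and N4 is bare.

A: And when the rings pass each other?

B: Going through the plane brings C2 of case A past N4 and C3 past N7.

A: Now a pyrimidine ring, bonded at C8 to C15 of a dichlorophenyl ring: `Nc1nc(-c2ccc(Cl)cc2)[n:14][c:8](-[c:15]2[cH:11]cc(Cl)c[c:12]2Cl)[c:9]1[CH2:10]N`. Its far side holds an amino group, and a chlorophenyl ring sits on the carbon between the ring nitrogens.

B: What stands beside that bond?

A: Next to the axis of case B, N14 is bare, C9 bears a methylene carbon, C11 bears a hydrogen and C12 bears a chlorine. In the flat form of case B C9 lines up with C11, and N14 with C12.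

B: The last structure again has a triazole, this time bonded through its ring nitrogen N21 to C17 of a dichlorophenyl ring: `Cc1n[c:18](C2CCN(C(=O)[C@@H]3C[C@@](C)(N(C)C)C[C@H]3c3ccc(F)cc3F)C[CH2:23]2)[n:21](-[c:17]2[cH:16]c(Cl)cc[c:19]2Cl)[n:20]1`. A methyl group sits on the triazole carbon between the other ring nitrogens. A piperidine ring on C18 leads through an amide to a cyclopentane ring with a dimethylamino group and a difluorophenyl ring.

A: And around N21-C17?

B: Of the four atoms beside the axis of case C, C19 bears a chlorine, C16 bears a hydrogen, C18 bears a branched alkyl carbon and N20 is bare. Going through the plane brings C18 of case C past C16 and N20 past C19.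

A: In each the step is the passage of two joined aromatic rings through one plane.

B: Where do the energies stand, and where do they come from?

A: The medium is the gas phase, the energy electronic, the zero the starting minimum.

B: No DFT was run here: OrbMol v2 is a neural network potential fitted to ωB97M-V/def2-TZVPD data; each barrier comes from one starting conformer only.

A: How far did the search go?

B: One saddle point was located for each; other ways were not computed.

A: How do the barriers rank?

B: We start from an 8.6 kcal/mol barrier for case A. At the outset the twist of one ring against the other of case A is about 55°, at the top 3°, at the finish about 75°. Cl6···N4 of case A at 2.86 Å is the closest contact on its side at the top. 0.5 kcal/mol parts the two ends of case A, which count as level.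

A: The second saddle gives a 21.4 kcal/mol barrier for case B. The twist about C8-C15 of case B is about 65° at the outset, 12° at the top and about 75° at the finish. H10···H11 of case B closes to 1.74 Å at the top. The end of case B lies 1.6 kcal/mol above the start.

B: Then comes a 15.8 kcal/mol barrier for case C. The angle between the two ring planes of case C reads 1° at the top, against about 85° at the outset and about 85° at the finish. The nearest approach on that side of case C is H23···H16 at 1.85 Å. The end of case C lies 1.8 kcal/mol above the start.

A: The barriers rise in the order case A, case C, case B.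

B: They differ far from the moving part too, and the numbers hold all of it.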